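The acetyl member: `CC(=O)c1c[n:4][c:7]([N:3]=[N+:1]=[N-:2])s1>>CC(=O)c1c[n:4]2[c:7](s1)[n:3][n:1][n:2]2`. The fluoro member: `Fc1c[n:4][c:7]([N:3]=[N+:1]=[N-:2])s1>>Fc1c[n:4]2[n:2][n:1][n:3][c:7]2s1`.

Read from left to right, both reactions drawn here are of one class: each is an azide-tetrazole ring closure.

The single change between the two structures is one substituent: the acetyl member bears an acetyl group where the fluoro member bears a fluorine atom. Every other atom of the two reactants is the same. Each reactant is a thiazole, a five-membered ring of one sulfur, one nitrogen and three carbons. The ring nitrogen is N4. Its neighbour C7, the carbon between that nitrogen and the sulfur, carries an azide chain in which N3 is bonded to C7, N1 stands in the middle and N2 is the terminal atom. The changed group sits on the ring carbon bonded to the sulfur and to the one ring carbon that bears hydrogen, and that second carbon is bonded to N4. The group's carbon gains no bond and loses none, and no reacting atom is its neighbour. In both members the chain end N2 bonds to N4: N4-N2 forms and closes a ring, no bond breaks as drawn, and C7-N3 gains double-bond character. Each product is a fused bicycle: a five-membered tetrazole ring of four nitrogens and one carbon shares an edge with the thiazole ring, and the acetyl group or the fluorine atom stays on its ring carbon.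

No lower barrier is named where the two lie within 1.0 kcal/mol; each structure is optimised at B3LYP-D3(BJ)/def2-SVP, and the harmonic frequencies are computed on it at the same level; all barriers here come from one level, B3LYP-D3(BJ)/def2-SVP, in the gas phase; the two barriers have one kind of zero: the reactant at its lowest located minimum; a free energy here means 298.15 K and an ideal gas at 1 atm for every molecule.

In electronic energy, the acetyl member has a barrier of 25.3 kcal/mol and the fluoro member one of 23.9 kcal/mol, a gap of 1.4 kcal/mol with the fluoro member as the lower.

The barriers in free energy are 25.5 kcal/mol for the acetyl member and 24.4 kcal/mol for the fluoro member: the two lie 1.1 kcal/mol apart, and the fluoro member has the lower barrier.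

The barriers move by +0.2 kcal/mol for the acetyl member and by +0.5 kcal/mol for the fluoro member between electronic energy and free energy; with its sign, as the fluoro member's barrier less the acetyl member's, the gap reads -1.4 kcal/mol and then -1.1 kcal/mol: a move of 0.3 kcal/mol.

Among 424 counted pairs that 368 reactions of the class form, a barrier's move has a median size of 0.3 kcal/mol, a gap's move one of 0.1 kcal/mol, and eight of ten gaps move by no more than 0.3 kcal/mol; counted over the 82 pairs whose gap is called in electronic energy: the same order in free energy in 79, the other order in none, too close to call in 3; this pair is one of those counted.

With a further pair of the class in view, carry the gap over from electronic energy to free energy unchanged and allow 0.3 kcal/mol, which covers eight cases of ten; a single barrier is another matter: its median move, 0.3 kcal/mol, is at least twice the gap's, 0.1 kcal/mol; these numbers are on the change of the kind of energy alone, not on how true the harmonic treatment is.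

For this pair the gap's move is 0.3 kcal/mol: within the 0.3 kcal/mol of eight in ten; and the order stands: the lower barrier is the fluoro member's in electronic energy and in free energy.

How often such an estimate holds was counted on some computed cases of the class; for further cases it may hold less often.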